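Exam question: trace the step `C[CH:4](C)[CH2:5][NH:7][CH2:1]N>>N/[CH:1]=[NH+:7]\[CH2-:5].C[CH2:4]C` along its path, from the reactant end to the product end.

The answer begins at the reactant end with the open chain `C[CH:4](C)[CH2:5][NH:7][CH2:1]N`. C4 carries two methyl groups and one hydrogen and is bonded to C5; C5 carries two hydrogens and is bonded to N7; N7 carries one hydrogen and is bonded to C1. C1 carries an amino group and two hydrogens, one of which is H1. C4 and C1 are linked through C5 and N7, and they share no direct bond.

On the other side of the arrow stand two fragments. `C[CH2:4]C` holds C4, its two methyl groups, its hydrogen and H1. `[CH2-:5]/[NH+:7]=[CH:1]\N` holds C1, N7 and C5, with the amino group still on C1, a formal positive charge on N7 and a formal negative charge on C5. Reading the two sides against each other, C4-H1 forms, C4-C5 breaks and C1-H1 breaks. C1-N7 rises to a double bond. H1 thus moves from C1 to C4 in the same step that separates C4 from C5.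

What follows is electronic energy at B3LYP-D3(BJ)/def2-SVP in the gas phase wherever nothing else is named, with each barrier counted from the minimum at the reactant end of the path. For the bonds, by bond order is meant the Wiberg bond order in the IAO basis, by charge the IAO charge. H1 is the atom to watch, with its old partner C1 and its new partner C4, and in the calculation at 1% of the stretch of the path in which the bonds change the electronic energy at B3LYP-D3(BJ)/def2-SVP in the gas phase is 37.8 kcal/mol above the minimum at the reactant end of the path, with C4-H1 at 2.33 Å (bond order 0.01), C4-C5 at 2.03 Å (0.83), C1-H1 at 1.10 Å (0.93).

Where does the transition state lie? The transition state lies at 71% of the stretch of the path in which the bonds change. How high does it stand above the reactant end? The calculation finds a barrier in electronic energy above the minimum at the reactant end of the path at B3LYP-D3(BJ)/def2-SVP in the gas phase that comes to 77.5 kcal/mol. Beside it stands a barrier in electronic energy above the minimum at the reactant end of the path at ωB97M-V/def2-TZVP//B3LYP-D3(BJ)/def2-SVP in the gas phase that comes to 85.7 kcal/mol.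

How far have the bond changes come at that point? Judged by how far the bond changes have come, the transition state is central. How many stages does the path pass through? The path has a single stage.

Do the bonds change together or one after the other? C4-C5 reaches half of its change at 64% of the stretch of the path in which the bonds change, C4-H1 reaches half of its change at 73% of that stretch, and C1-H1 reaches half of its change at 74% of that stretch. Which of C4-C5 and C1-H1 is further along at the transition state? C4-C5 is further along than C1-H1 at the transition state.

The atoms to look at again are H1, C1 and C4: at 75% of the stretch of the path in which the bonds change the electronic energy at B3LYP-D3(BJ)/def2-SVP in the gas phase is 75.9 kcal/mol above the minimum at the reactant end of the path, with C4-H1 at 1.37 Å (bond order 0.54), C4-C5 at 2.67 Å (0.25), C1-H1 at 1.42 Å (0.40). The point at 75% of that stretch is not the path's end: its energy stands 36.1 kcal/mol above the minimum at the product end of the path. For the step as drawn, the calculation gives a reaction energy of 39.8 kcal/mol in electronic energy between the minima at the two ends of the path at B3LYP-D3(BJ)/def2-SVP in the gas phase.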